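Here is the drawing, and I start with what sits around the reacting atoms: `C[Si](C)(C)C[C:6]#[C:5][C@H:4](C)[O:2][S:3]C>>C[Si](C)(C)C[C:6]([S@:3](C)=[O:2])=[C:5]=[CH:4]C`. On the left, C4 carries a methyl group and a hydrogen, and it is bonded to O2. O2 is bonded to S3, and S3 carries a methyl group of its own. C4 also joins C5, one end of the triple bond. The other end of that triple bond, C6, carries a methylene group, and the methylene group carries the trimethylsilyl group. C4 is drawn with a defined handedness, and on the right S3 is too.

Reading across, C6-S3 forms and C4-O2 breaks. C5-C4 rises to a double bond, O2-S3 rises to a double bond, and C5-C6 drops from a triple to a double bond. The sulfur ends up on C6, at one end of the allene, with its oxygen still attached. As drawn, from left to right, this step is a [2,3]-sigmatropic rearrangement of a propargylic sulfenate to an allenyl sulfoxide.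

At the saddle point, C6, C5, C4, O2 and S3 form a ring of five atoms. That saddle point and the minima on both sides of it were optimised at B3LYP-D3(BJ)/def2-SVP, and every other level here is a single point on those geometries. How high is the barrier to this shuffle? How far does that number shift when the same structures are rescored at other levels? And where does the right side of the drawing stand against the left?

Unless the sentence names something else, read every energy as electronic energy at B3LYP-D3(BJ)/def2-SVP in the gas phase and every barrier as measured from the reactant at its lowest located minimum. Take the basis set on its own first: in electronic energy in the gas phase, the change from B3LYP-D3(BJ)/def2-SVP to B3LYP-D3(BJ)/def2-TZVP//B3LYP-D3(BJ)/def2-SVP lowers the barrier, counted from the reactant at its lowest located minimum, by 6.2 kcal/mol. Next comes another functional on that same basis set: in electronic energy in the gas phase, the change from B3LYP-D3(BJ)/def2-SVP to M06-2X/def2-TZVP//B3LYP-D3(BJ)/def2-SVP raises the barrier, counted from the reactant at its lowest located minimum, by 4.1 kcal/mol. The third level returns to the basis set of the geometry: in electronic energy in the gas phase, the change from B3LYP-D3(BJ)/def2-SVP to ωB97X-D/def2-SVP//B3LYP-D3(BJ)/def2-SVP raises the barrier, counted from the reactant at its lowest located minimum, by 7.5 kcal/mol.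

As for the barriers themselves, on the geometries optimised at B3LYP-D3(BJ)/def2-SVP, the saddle point's and those of the minima on both sides, the barrier in electronic energy above the reactant at its lowest located minimum in the gas phase comes to 22.8 kcal/mol at B3LYP-D3(BJ)/def2-SVP, 16.6 kcal/mol at B3LYP-D3(BJ)/def2-TZVP, 26.9 kcal/mol at M06-2X/def2-TZVP and 30.3 kcal/mol at ωB97X-D/def2-SVP.

Now the product against the reactant. The starting level has a reaction energy of 6.6 kcal/mol between the reactant and the product, each at its lowest located minimum, in electronic energy at B3LYP-D3(BJ)/def2-SVP in the gas phase. Beside it stands a reaction energy of -4.8 kcal/mol between the reactant and the product, each at its lowest located minimum, in electronic energy at B3LYP-D3(BJ)/def2-TZVP//B3LYP-D3(BJ)/def2-SVP in the gas phase. Then comes a reaction energy of 2.5 kcal/mol between the reactant and the product, each at its lowest located minimum, in electronic energy at M06-2X/def2-TZVP//B3LYP-D3(BJ)/def2-SVP in the gas phase. The series ends on a reaction energy of 9.4 kcal/mol between the reactant and the product, each at its lowest located minimum, in electronic energy at ωB97X-D/def2-SVP//B3LYP-D3(BJ)/def2-SVP in the gas phase. By experiment this kind of rearrangement runs downhill, even where a calculation makes it uphill: in solution, propargylic sulfenates as a rule turn wholly into the allenyl sulfoxides.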